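`CCC(=O)[C:8]1=[CH:2][O:9][C:5]1(C)C>>CCC(=O)[C:8]([CH:2]=[O:9])=[C:5](C)C`

`C[C:5]1(C)[O:9][CH:2]=[C:8]1Cl>>C[C:5](C)=[C:8](Cl)[CH:2]=[O:9]`

Each of the two reactions drawn here, read from left to right, is a four-electron ring opening of a 2H-oxete.

The single change between the two structures is the group on C8: the propanoyl member carries a propanoyl group there, attached through its carbonyl carbon, and the chloro member carries a chlorine atom. Apart from that group, the two reactants are the same molecule: a four-membered ring of three carbons and one oxygen, with one carbon-carbon double bond and two methyl groups on the saturated ring carbon. Read around the ring, C8 is double-bonded to C2, which bears one hydrogen and is joined to O9; O9 is joined to C5, which holds the two methyl groups and is joined to C8. In both reactions O9-C5 breaks and the ring opens, with no new connection between atoms. C2-C8 drops to a single bond, while O9-C2 and C8-C5 each rise to a double bond. The changed group therefore stands directly on C8, a ring atom with two bonds that change, and next to C5, one end of the breaking bond. Each product is an open-chain aldehyde: C8 bears the changed group and the aldehyde carbon C2, and is double-bonded to C5.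

Gaps of 1.0 kcal/mol or less are left uncalled; no structure is optimised anew for either level: the geometries are those of B3LYP-D3(BJ)/def2-SVP; the kind of energy and the medium stay the same throughout: electronic energy, in the gas phase; both members' barriers are counted from the reactant at its lowest located minimum.

For the propanoyl member the barrier at B3LYP-D3(BJ)/def2-SVP is 19.7 kcal/mol, for the chloro member it is 24.6 kcal/mol: the propanoyl member has the lower barrier, by 4.9 kcal/mol.

At ωB97M-V/def2-TZVP, the propanoyl member has a barrier of 23.5 kcal/mol and the chloro member one of 28.5 kcal/mol: the propanoyl member has the lower barrier, by 5.0 kcal/mol.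

Going from B3LYP-D3(BJ)/def2-SVP to ωB97M-V/def2-TZVP, the barrier of the propanoyl member moves by +3.8 kcal/mol, that of the chloro member by +3.9 kcal/mol; the chloro member's barrier less the propanoyl member's makes a gap of +4.9 kcal/mol before the change and of +5.0 kcal/mol after, a move of 0.1 kcal/mol.

Over 368 counted pairs, made of 264 reactions of this class, the median size of a barrier's move is 3.5 kcal/mol, that of a gap's move 0.3 kcal/mol; 1.5 kcal/mol or less is the move of eight gaps in ten; among the 296 pairs with a called gap at B3LYP-D3(BJ)/def2-SVP the order is the same at ωB97M-V/def2-TZVP for 279, the other way round for none and too close to call for 17; this pair is one of those counted.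

If a further pair of this class is in question, the gap at ωB97M-V/def2-TZVP is usually found within 1.5 kcal/mol of the gap at B3LYP-D3(BJ)/def2-SVP; the barriers themselves move at least twice as far: 3.5 kcal/mol in the median against 0.3 kcal/mol; none of these numbers says how accurate either level is.

This pair's gap moves by 0.1 kcal/mol, within the allowance of 1.5 kcal/mol; the pair's order holds: the propanoyl member has the lower barrier at B3LYP-D3(BJ)/def2-SVP and at ωB97M-V/def2-TZVP.

How often such an estimate holds was counted on some computed cases of the class; for further cases it may hold less often.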